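A: Here is the step as drawn, first with the oxazol-2-yl group, `c1coc([C:8](=[O:5])[SiH3:9])n1>>c1coc([C:8][O:5][SiH3:9])n1`, then with the 4-(methoxycarbonyl)phenyl group, `COC(=O)c1ccc([C:8](=[O:5])[SiH3:9])cc1>>COC(=O)c1ccc([C:8][O:5][SiH3:9])cc1`. In both, C8 carries O5, the silyl group and the varied ring.

B: What are the two rings like?

A: The first is five-membered, and its attachment carbon stands between a ring nitrogen and a ring oxygen. The second is a six-membered carbon ring with an ester group para to the attachment point.

B: And the varied group sits on a reacting atom?

A: Directly. Si9-C8 breaks and Si9-O5 forms, while C8-O5 drops to a single bond. The varied group stays on C8 on both sides of the arrow.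

B: What would one expect from these structures alone?

A: The forecaster reasoned that negative charge would gather at C8 as silicon moved off. It thought the oxazol-2-yl ring would stabilize that charge strongly and at short range. It thought the same ring would also donate into the emptying orbital at C8. The forecaster judged that the para ester would help only weakly across its ring. It expected the oxazol-2-yl member to have the lower barrier, and it expected a definite gap to the other member.

B: Which member has the lower barrier?

A: For the convention, unless something else is named, an energy here is an electronic energy at ωB97M-V/def2-TZVP on geometries from B3LYP-D3(BJ)/def2-SVP in the gas phase, and a barrier is counted from the reactant at its lowest located minimum. The blind forecast that the oxazol-2-yl member would have the lower barrier does not hold: the barrier in electronic energy above the reactant at its lowest located minimum at ωB97M-V/def2-TZVP//B3LYP-D3(BJ)/def2-SVP in the gas phase for the oxazol-2-yl member, 33.5 kcal/mol, is higher than that for the 4-(methoxycarbonyl)phenyl member, 28.9 kcal/mol.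

B: And the size of the gap?

A: The blind forecast of 4.0 kcal/mol for the gap by which the oxazol-2-yl member would lie below the other, both barriers taken in electronic energy above the reactant at its lowest located minimum at ωB97M-V/def2-TZVP//B3LYP-D3(BJ)/def2-SVP in the gas phase, came out 8.6 kcal/mol too large.

B: Counted from one member to the other?

A: The barrier in electronic energy above the reactant at its lowest located minimum at ωB97M-V/def2-TZVP//B3LYP-D3(BJ)/def2-SVP in the gas phase of the 4-(methoxycarbonyl)phenyl member lies 4.6 kcal/mol below that of the oxazol-2-yl member.

B: Now the transition states. The group stands on C8. The next bond to ask about is Si9-C8.

A: Bond orders are Wiberg bond orders in the IAO basis, at B3LYP-D3(BJ)/def2-SVP. The share of its change in bond order that Si9-C8 has made at the transition state of the 4-(methoxycarbonyl)phenyl member, 52%, is larger than that at the transition state of the oxazol-2-yl member, 43%.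

B: And the bond to oxygen?

A: For Si9-O5, the share of its change in bond order that Si9-O5 has made at the transition state of the oxazol-2-yl member, 55%, is smaller than that at the transition state of the 4-(methoxycarbonyl)phenyl member, 65%.

B: Both bonds as a pair?

A: The mean share of their change in bond order that the two forming and breaking bonds have made at the transition state of the 4-(methoxycarbonyl)phenyl member, 58%, is larger than that at the transition state of the oxazol-2-yl member, 49%.

B: How evenly do they change?

A: The synchronicity at the transition state of the oxazol-2-yl member, 0.88, and that at the transition state of the 4-(methoxycarbonyl)phenyl member, 0.89, are about the same.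

B: Where does each saddle point stand on its path?

A: The transition state is central in both members.

B: And where does the step end?

A: The reaction energy in electronic energy between the separate, relaxed molecules of the two sides at ωB97M-V/def2-TZVP//B3LYP-D3(BJ)/def2-SVP in the gas phase for the 4-(methoxycarbonyl)phenyl member, 26.6 kcal/mol, is lower than that for the oxazol-2-yl member, 28.7 kcal/mol.

B: What do the barriers look like at the level that gave the geometries?

A: The barrier in electronic energy above the reactant at its lowest located minimum at B3LYP-D3(BJ)/def2-SVP in the gas phase for the oxazol-2-yl member, 39.4 kcal/mol, is higher than that for the 4-(methoxycarbonyl)phenyl member, 35.6 kcal/mol.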